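The question is which bonds have to be made and broken between the labelled atoms in the step `CC(=O)[C:6]#[N+:9][O-:1].C[C@H](Br)[CH:2]=[O:5]>>CC(=O)[C:6]1=[N:9][O:1][C@H:2]([C@H](C)Br)[O:5]1`, and how this step stands within its class. As drawn, from left to right, this step is a 1,3-dipolar cycloaddition of a nitrile oxide to a carbonyl group. C6-O5 and O1-C2 are the two new bonds. C6-N9 drops to a double bond and O5-C2 drops to a single bond, and no atom leaves either molecule. The left-hand molecule, `CC(=O)[C:6]#[N+:9][O-:1]`, is the nitrile oxide: C6 carries an acetyl group and is triple-bonded to N9, which has a formal positive charge and is joined to O1, which has a formal negative charge. The right-hand molecule, `C[C@H](Br)[CH:2]=[O:5]`, is an aldehyde: C2 carries a hydrogen and is double-bonded to O5, and its remaining neighbour is a carbon bearing bromine, a methyl group and a hydrogen, drawn as a stereocentre. The product, `CC(=O)[C:6]1=[N:9][O:1][C@H:2]([C@H](C)Br)[O:5]1`, is a single molecule without formal charges, built on a ring of five atoms that runs C6, N9, O1, C2, O5. In it, C2 holds both ring oxygens, O1 and O5, and is drawn as a new stereocentre. One set of geometries, optimised at B3LYP-D3(BJ)/def2-SVP, serves both levels; a reaction energy is the difference between the separate, relaxed molecules of the two sides; electronic energies in the gas phase are used throughout. From B3LYP/def2-SVP to B3LYP-D3(BJ)/def2-SVP this step's reaction energy goes from -27.5 kcal/mol to -33.2 kcal/mol, a shift of -5.7 kcal/mol. In this class, with 73 steps counted, shifts run from -5.7 kcal/mol to -4.2 kcal/mol in eight cases of ten, with a median of -5.1 kcal/mol; among those counted, this step lies at the lower end of that span. Given a further step of the class, the class's rule gives that step's reaction energy at B3LYP-D3(BJ)/def2-SVP as the one at B3LYP/def2-SVP less 5.1 kcal/mol, allowing 0.9 kcal/mol, as far as that span reaches from the median; the margin tells how well the one level can stand in for the other in this class, not how accurate either is. Worked on this step, -27.5 kcal/mol less 5.1 kcal/mol makes -32.6 kcal/mol, where B3LYP-D3(BJ)/def2-SVP gives -33.2 kcal/mol; the difference, 0.6 kcal/mol, is inside the margin. With the geometries unchanged, a better level, ωB97M-V/def2-TZVP, gives this step a reaction energy of -41.8 kcal/mol.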